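`CCOc1ccc(-[c:2]2[n:7][n:9][n:8](C)[n:3]2)cc1`

A: The para-ethoxyphenyl group sits on C2, whose ring neighbours are N3 and N7. The methyl group sits on N8, between N3 and N9. The ring is five-membered, with one carbon and four nitrogens.

B: Write out the step as drawn.

A: Here it is: `CCOc1ccc(-[c:2]2[n:7][n:9][n:8](C)[n:3]2)cc1>>CCOc1ccc([C:2]#[N+:3][N-:8]C)cc1.[N:7]#[N:9]`.

B: What class is that?

A: The step drawn here, read from left to right, is a loss of dinitrogen from a 2,5-disubstituted tetrazole to a nitrile imine.

B: Which bonds go?

A: C2-N7 and N8-N9 break, so N7 and N9 leave as `N#N`, and `CCOc1ccc(C#[N+][N-]C)cc1` remains.

B: What would one expect from the structures alone?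

A: The forecaster reasoned that the main cost should be losing the stable ring and building a polarised dipole. It expected the ethoxyphenyl group to ease the barrier somewhat through conjugation. For the overall energy, the forecaster reasoned that the strong dinitrogen triple bond would compete with those same losses. It judged that the net change should be a limited cost.

B: Now the calculation. How high is the barrier?

A: Unless something else is named, an energy here is an electronic energy at ωB97M-V/def2-TZVP on geometries from B3LYP-D3(BJ)/def2-SVP in the gas phase, and a barrier is counted from the reactant at its lowest located minimum. The saddle point stands at a 51.3 kcal/mol barrier in electronic energy above the reactant at its lowest located minimum at ωB97M-V/def2-TZVP//B3LYP-D3(BJ)/def2-SVP in the gas phase.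

B: And the forecast?

A: The blind forecast of 33.0 kcal/mol for the barrier in electronic energy above the reactant at its lowest located minimum at ωB97M-V/def2-TZVP//B3LYP-D3(BJ)/def2-SVP in the gas phase was 18.3 kcal/mol too low.

B: Start adding the vibrations.

A: Next comes a 47.6 kcal/mol barrier in electronic energy with zero-point energy above the reactant at its lowest located minimum at ωB97M-V/def2-TZVP//B3LYP-D3(BJ)/def2-SVP in the gas phase.

B: What is the enthalpy of activation?

A: It is the heat taken up at constant pressure on going from the reactant to the saddle point. The calculation puts it as a 48.2 kcal/mol barrier in enthalpy above the reactant at its lowest located minimum at ωB97M-V/def2-TZVP//B3LYP-D3(BJ)/def2-SVP in the gas phase.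

B: What comes after that?

A: The first entry is a 46.8 kcal/mol barrier in free energy (harmonic, 1 atm) above the reactant at its lowest located minimum at ωB97M-V/def2-TZVP//B3LYP-D3(BJ)/def2-SVP in the gas phase.

B: Change the standard state.

A: That gives a 46.8 kcal/mol barrier in free energy (harmonic, 1 M) above the reactant at its lowest located minimum at ωB97M-V/def2-TZVP//B3LYP-D3(BJ)/def2-SVP in the gas phase.

B: And the low modes?

A: Here we have a 46.9 kcal/mol barrier in free energy (low modes after Grimme, 1 atm) above the reactant at its lowest located minimum at ωB97M-V/def2-TZVP//B3LYP-D3(BJ)/def2-SVP in the gas phase, and beside it stands a 46.9 kcal/mol barrier in free energy (low modes after Grimme, 1 M) above the reactant at its lowest located minimum at ωB97M-V/def2-TZVP//B3LYP-D3(BJ)/def2-SVP in the gas phase.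

B: Is there a second starting point for the count?

A: Yes, the end of the path itself, which gives a 51.3 kcal/mol barrier in electronic energy above the minimum at the reactant end of the path at ωB97M-V/def2-TZVP//B3LYP-D3(BJ)/def2-SVP in the gas phase.

B: Where does the step lead?

A: The path ends with a 26.4 kcal/mol reaction energy in electronic energy between the minima at the two ends of the path at ωB97M-V/def2-TZVP//B3LYP-D3(BJ)/def2-SVP in the gas phase. The geometry method gives a 24.8 kcal/mol reaction energy in electronic energy between the minima at the two ends of the path at B3LYP-D3(BJ)/def2-SVP in the gas phase. The separated products show a 27.9 kcal/mol reaction energy in electronic energy between the separate, relaxed molecules of the two sides at ωB97M-V/def2-TZVP//B3LYP-D3(BJ)/def2-SVP in the gas phase.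

B: And the other forecast?

A: The blind forecast of 10.0 kcal/mol for the reaction energy in electronic energy between the separate, relaxed molecules of the two sides at ωB97M-V/def2-TZVP//B3LYP-D3(BJ)/def2-SVP in the gas phase was 17.9 kcal/mol too low.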